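`CC[n:4]1[n:5][c:1](-c2ccncc2)[o:3][c:2]1=O`

The reactant carries an ethyl group on the ring nitrogen N4 and a pyridyl group on the ring carbon C1: `CC[n:4]1[n:5][c:1](-c2ccncc2)[o:3][c:2]1=O>>CC[N-:4][N+:5]#[C:1]c1ccncc1.O=[C:2]=[O:3]`. The step drawn here, read from left to right, is a loss of carbon dioxide from a 1,3,4-oxadiazol-2(3H)-one to a nitrile imine. The five-membered ring of `CC[n:4]1[n:5][c:1](-c2ccncc2)[o:3][c:2]1=O` contains N4, N5, C1, O3 and C2 in that sequence, with a double bond between N5 and C1 and a carbonyl oxygen on C2. O3 is the ring oxygen, bonded to both C1 and C2, and N4 is bonded to both C2 and N5. Two ring bonds break: C1-O3 and N4-C2. The piece of the ring that contains C2 and O3 departs as `O=[C:2]=[O:3]`, and C2-O3 rises to a double bond, which gives C2 two double bonds to oxygen. The remaining atoms form the open chain `CC[N-:4][N+:5]#[C:1]c1ccncc1`, in which C1-N5 rises to a triple bond. C1 then has two neighbours, N5 and the pyridyl group, and N4 has two, N5 and the ethyl group. N5 bears a formal positive charge and N4 a formal negative charge. A barrier is counted from the reactant at its lowest located minimum; all barriers rest on electronic energies from B3LYP-D3(BJ)/def2-SVP; a solvent model enters by single points alone, on the geometries optimised in the gas phase. In the gas phase this step's barrier is 55.5 kcal/mol; in a conductor-like polarizable continuum model of toluene it is 53.9 kcal/mol: a change of -1.6 kcal/mol. Looking at all 111 counted steps of this class, the shifts centre on a median of -2.1 kcal/mol, with eight of ten inside -2.8 kcal/mol to -1.4 kcal/mol; this step is one of the counted; it lies within that span. As for a further step of this class, the barrier in the conductor-like model of toluene is estimated as the one in the gas phase less 2.1 kcal/mol, in most cases within 0.7 kcal/mol, the farthest that the span runs from its median; the margin tells how well the one medium's barrier can stand in for the other's, nothing on the continuum model's accuracy. Taking this step as the case, 55.5 kcal/mol less 2.1 kcal/mol is 53.4 kcal/mol; computed in the conductor-like model of toluene, the barrier is 53.9 kcal/mol, and that leaves 0.5 kcal/mol, inside the margin; with nothing taken off the gap would be 1.6 kcal/mol.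

How often such an estimate holds was counted on some computed cases of the class; for further cases it may hold less often.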